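The forecaster saw the structures and the bonds that change, and it saw no number of the calculation. The drawing is this: `CC[N:5]=[N+:8]=[N-:6].FC(F)(F)OC[C:4]#[CH:2]>>CC[n:5]1[n:8][n:6][c:4](COC(F)(F)F)[cH:2]1`. N5 carries the ethyl group, N5 is joined to N8, and N8 is joined to the end nitrogen N6. On the other molecule, C2 is the terminal carbon with its hydrogen, and C4 carries the side chain, a methylene joined through oxygen to a trifluoromethyl group. Two bonds form, N5-C2 and N6-C4. The product holds a five-membered ring of three nitrogens and two carbons.

The step drawn here, read from left to right, is a 1,3-dipolar cycloaddition of an azide to an alkyne. Partner A is `CC[N:5]=[N+:8]=[N-:6]`, which bears N5, N6 and N8, and partner B is `[CH:2]#[C:4]COC(F)(F)F`, which bears C2 and C4.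

The forecaster judged that the ethyl group on N5 was a weak donor. It reasoned that the side chain on C4 was only mildly withdrawing through its methylene. It concluded that neither partner was strongly activated. It reasoned that the azide would have to bend and the alkyne distort before the new bonds were worth much, and that this price would fix the barrier. The forecaster mistook N6 for the more nucleophilic end, which in an azide is the substituted nitrogen, here N5. It expected N6 to be held back by having to bond to the substituted carbon C4. It expected N5 to reach the terminal carbon C2 with ease. N5-C2 should be the shorter of the two distances and N6-C4 the longer. The forecaster thought the large energy release would keep the transition state balanced. The forecaster expected a central transition state.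

Now the calculation. Energies are given in electronic energy with zero-point energy at ωB97M-V/def2-TZVP//B3LYP-D3(BJ)/def2-SVP in the gas phase and a barrier is counted from the separated molecules, unless something else is named. For the climb itself, on the geometries optimised at B3LYP-D3(BJ)/def2-SVP, the saddle point's and those of the minima on both sides, the barrier in electronic energy with zero-point energy above the separated molecules in the gas phase comes to 11.7 kcal/mol at B3LYP-D3(BJ)/def2-SVP, 15.4 kcal/mol at B3LYP-D3(BJ)/def2-TZVP, 15.5 kcal/mol at M06-2X/6-31G(d), 15.4 kcal/mol at ωB97X-D/def2-SVP and 17.2 kcal/mol at ωB97M-V/def2-TZVP. The blind forecast of 25.5 kcal/mol for the barrier in electronic energy with zero-point energy above the separated molecules at ωB97M-V/def2-TZVP//B3LYP-D3(BJ)/def2-SVP in the gas phase turned out 8.3 kcal/mol too high.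

Each partner pays to reach its shape at the saddle point, and the electronic distortion energy of partner B at B3LYP-D3(BJ)/def2-SVP in the gas phase, 7.3 kcal/mol, is smaller than that of partner A, 16.8 kcal/mol. The two molecules then meet with an electronic interaction energy of -12.9 kcal/mol between the two distorted partners at the transition state at B3LYP-D3(BJ)/def2-SVP in the gas phase. On the frontier orbitals, the gap from the HOMO of partner B to the LUMO of partner A at B3LYP-D3(BJ)/def2-SVP, 7.3 eV, is larger than the gap from the HOMO of partner A to the LUMO of partner B at B3LYP-D3(BJ)/def2-SVP, 7.0 eV. Once the ring is closed, the calculation gives a reaction energy of -73.7 kcal/mol at ωB97M-V/def2-TZVP//B3LYP-D3(BJ)/def2-SVP in the gas phase, in electronic energy with zero-point energy, between the separate, relaxed molecules of the two sides.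

Next come the distances that matter to anyone drawing this saddle point. The optimised structure has an N5-C2 distance of 2.14 Å at the transition state. The forecast of 2.20 Å for N5-C2 turned out 0.06 Å too long, which counts as a hit. The partner bond stands at an N6-C4 distance of 2.26 Å. The forecast of 2.29 Å for N6-C4 turned out 0.03 Å too long, which counts as a hit. For scale, the finished product has an N5-C2 distance of 1.36 Å at the product end of the path and an N6-C4 distance of 1.36 Å.

Distances are one measure of a bond and bond orders are another. The charges are IAO charges and the bond orders are of Wiberg's kind, in the IAO basis, at B3LYP-D3(BJ)/def2-SVP. The saddle point carries an N5-C2 bond order of 0.30 at the transition state and an N6-C4 bond order of 0.26. The azide chain keeps an N5-N8 bond order of 1.47 and an N8-N6 bond order of 2.14. The alkyne carbons keep a C2-C4 bond order of 2.55. Between the two molecules, partner A has given up 0.04 e of charge at the transition state, and partner B has taken up 0.04 e of charge at the transition state.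

The path runs in one stage. N5-C2 stands at 23% of its change in bond order at the transition state, and N6-C4 stands at 19% of its change in bond order. N5-C2 and N6-C4 are about equally far along at the transition state. The two forming bonds have made 21% of their change in bond order on average at the transition state. The blind forecast that the transition state would be central does not hold: this is an early transition state.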